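The forecaster could see the structures, the bonds that change, the level and the medium, and it could see no number of the calculation. It could not see a barrier, a length or a bond order. I put the same drawing in front of me: `CC(C)/[CH:8]=[S+:4]/[O-:3].Fc1cccc([C:5]#[CH:2])c1>>CC(C)[C@H:8]1[S:4][O:3][C:5](c2cccc(F)c2)=[CH:2]1`.

The step drawn here, read from left to right, is a 1,3-dipolar cycloaddition of a sulfine (a thiocarbonyl oxide) to an alkyne.

Partner A is `CC(C)/[CH:8]=[S+:4]/[O-:3]`, which bears O3, S4 and C8, and partner B is `[CH:2]#[C:5]c1cccc(F)c1`, which bears C2 and C5.

I read the drawing atom by atom. C8 bears the isopropyl group and a hydrogen, and it is double-bonded to S4. S4 carries a formal positive charge and O3 a formal negative one. C2 is the terminal alkyne carbon, and C5 bears the ring with the fluorine. Two bonds must form: C8-C2 and O3-C5. C8-S4 drops to a single bond. The triple bond C2-C5 is drawn as a double bond in the product. The product ring holds five atoms: C8, S4, O3, C5 and C2. I commit to that much from the drawing alone.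

Now I follow the forecaster's line. The forecaster reasoned that positive character would be best tolerated at C5 with its aryl group. It thought C2 the natural partner for C8, which it pictured, probably mistakenly, as the nucleophilic end; in a sulfine that end is usually taken to be the oxygen. It expected the isopropyl group to favour approach to the unsubstituted carbon. It argued that the aryl ring and the fluorine would slightly stabilize the charge developing at C5, but it was mistaken about the fluorine, which from the meta position withdraws electrons and destabilizes a positive charge. It expected an asynchronous transition state, with the carbon-carbon bond appreciably more advanced than the carbon-oxygen bond. For the barrier, the forecaster reasoned that sulfines were moderately reactive dipoles with a weak carbon-sulfur pi bond. It judged alkynes to be stiffer dipolarophiles than alkenes. It expected the sulfine to bend and partly pyramidalize at C8 on the way up. It thought the alkyl group on C8 would give no conjugative help. It judged the step strongly exothermic and concluded that the transition state should not be late. The forecaster placed it in the central region, by its own reasoning. The forecaster concluded with one figure for the barrier and one length for each forming bond.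

That ends the forecast. I turn to the calculation and start with the geometry of the saddle point.

The optimised structure has C8-C2 at 2.07 Å at the transition state. The forecast of 2.15 Å for C8-C2 came out 0.08 Å too long, which counts as a hit.

Across the oxygen end I find O3-C5 at 2.51 Å. The forecast of 2.45 Å for O3-C5 came out 0.06 Å too short, which counts as a hit.

The closed ring has C8-C2 at 1.51 Å at the product end of the path and O3-C5 at 1.37 Å.

Distances are settled, so I move on to the bonding itself. The bond orders are of Wiberg's kind, in the IAO basis and the charges are IAO charges, at B3LYP-D3(BJ)/def2-SVP. The saddle point carries a bond order of 0.42 for C8-C2 at the transition state and a bond order of 0.17 for O3-C5. Beside them stand a bond order of 1.29 for C8-S4, a bond order of 2.44 for C2-C5 and a bond order of 1.20 for S4-O3.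

How far along is the step there? C8-C2 has made 41% of its change in bond order, and O3-C5 has made 16% of its change in bond order. The two forming bonds have made 29% of their change in bond order on average. The blind forecast that the transition state would be central does not hold: the saddle point is early.

Which orbital pair sits closer? The gap from the HOMO of partner B to the LUMO of partner A at B3LYP-D3(BJ)/def2-SVP, 4.8 eV, is smaller than the gap from the HOMO of partner A to the LUMO of partner B at B3LYP-D3(BJ)/def2-SVP, 5.3 eV.

Now I need energies, and I fix their convention once. Energies are given in electronic energy at ωB97M-V/def2-TZVP//B3LYP-D3(BJ)/def2-SVP in the gas phase, unless something else is named, and a barrier is counted from the separated molecules. How much does closing the ring release? The calculation gives a reaction energy in electronic energy between the separate, relaxed molecules of the two sides at ωB97M-V/def2-TZVP//B3LYP-D3(BJ)/def2-SVP in the gas phase that comes to -54.3 kcal/mol.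

Next comes the climb, split into its parts. The 12.1 kcal/mol of electronic energy to distort partner A, the 8.0 kcal/mol of electronic energy to distort partner B and the electronic interaction energy of -10.3 kcal/mol between them add up to the barrier of 9.8 kcal/mol in electronic energy above the separated molecules at B3LYP-D3(BJ)/def2-SVP in the gas phase.

Last, I take the same structures across the methods. The barrier in electronic energy above the separated molecules in the gas phase, always with the saddle point and the minima on both sides as optimised at B3LYP-D3(BJ)/def2-SVP, comes to 9.8 kcal/mol at B3LYP-D3(BJ)/def2-SVP, 17.4 kcal/mol at B3LYP/6-31G(d), 9.7 kcal/mol at B3LYP-D3(BJ)/6-31G(d), 15.6 kcal/mol at PBE0-D3(BJ)/def2-TZVP and 20.8 kcal/mol at ωB97M-V/def2-TZVP. The blind forecast of 19.0 kcal/mol for the barrier in electronic energy above the separated molecules at ωB97M-V/def2-TZVP//B3LYP-D3(BJ)/def2-SVP in the gas phase came out 1.8 kcal/mol too low, which counts as a hit.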